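Question: which bonds change when the two molecules of this step combine, and how does its computed barrier stand within its class? In `CCC(=O)[N-:2][N+:6](C)=[CH2:7]`, a propanoyl group sits on N2, which carries the formal negative charge, while a methyl group and the methylene end C7 sit on N6, which carries the formal positive charge. In `OC[C:5]#[CH:4]`, a hydroxymethyl group sits on C5 of the triple bond, and C4 at the other end bears one hydrogen. The product is `CCC(=O)[N:2]1[N:6](C)[CH2:7][CH:4]=[C:5]1CO`. As drawn, from left to right, this step is a 1,3-dipolar cycloaddition of an azomethine imine to an alkyne. Two bonds form: C7-C4 joins the methylene end to the alkyne carbon that bears the hydrogen, and N2-C5 joins the nitrogen that bears the propanoyl group to the alkyne carbon that bears the hydroxymethyl group. C7-N6 drops to a single bond, and C4-C5 drops to a double bond. The formal charges on N2 and N6 are absent from the product. A five-membered ring of N2, N6, C7, C4 and C5 closes, and in it the hydroxymethyl group stands on C5, the ring neighbour of N2. The geometries are those optimised in the gas phase, and a solvent model enters by single-point energies on them; barriers are heights above the separated molecules; the barriers told here are electronic energies, all at B3LYP-D3(BJ)/def2-SVP. For this step a barrier of 3.0 kcal/mol in the gas phase stands beside one of 3.9 kcal/mol in a conductor-like polarizable continuum model of toluene; the shift with the change of medium is +0.9 kcal/mol. Looking at all 187 counted steps of this class, a median shift of +1.7 kcal/mol is found, and a span of +1.0 kcal/mol to +3.0 kcal/mol for eight of ten; this step belongs to those counted and lies below that span. For a further step that belongs to this class, the barrier in the gas phase plus 1.7 kcal/mol serves as the estimate of the one in the conductor-like model of toluene, plus or minus 1.3 kcal/mol, the span's greatest distance from the median; the margin is as wide as the shift scatters in the class and says nothing of a model's accuracy; more than half of the median shift is margin here (1.3 kcal/mol of 1.7 kcal/mol): the direction carries to a further step, the size much less so. Carried out on this step, the rule gives 3.0 kcal/mol plus 1.7 kcal/mol, that is 4.7 kcal/mol; the barrier computed in the conductor-like model of toluene is 3.9 kcal/mol, a distance of 0.8 kcal/mol, inside the margin; without the 1.7 kcal/mol of the rule the gap is 0.9 kcal/mol; the margin goes by the span's longer side, so a step past the end that lies nearer the median may still be inside it.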